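On seeing the structures, the forecaster thought of the trifluoromethyl group as making the alkyne weak and poor in electrons. The step in question is `C/[N:4]=[N+:7](\C)[N-:8]c1cccc(Cl)c1.FC(F)(F)[C:2]#[CH:6]>>C[N:4]1[N:7](C)[N:8](c2cccc(Cl)c2)[C:2](C(F)(F)F)=[CH:6]1`. As drawn, from left to right, this step is a 1,3-dipolar cycloaddition of an azimine to an alkyne. Partner A is `C/[N:4]=[N+:7](\C)[N-:8]c1cccc(Cl)c1`, which bears N4, N7 and N8, and partner B is `[CH:6]#[C:2]C(F)(F)F`, which bears C2 and C6.

The drawing can be read atom by atom. N4 carries a methyl group and is drawn double to N7, which carries a second methyl group and the formal positive charge. N8 carries the formal negative charge and a chlorophenyl ring. C2 bears the trifluoromethyl group, C6 bears hydrogen, and the two are joined by the triple bond of the alkyne. Closing the five-membered ring takes two new bonds, N4-C6 and N8-C2; N4-N7 drops to a single bond, and C6-C2 is drawn double in the product.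

The forecaster reasoned that the negative charge of the dipole was concentrated on N8. It reasoned that N8 should attack C2, which it took, probably mistakenly, for the carbon that the trifluoromethyl group would make the more electrophilic; in such an alkyne that is usually the terminal carbon, here C6. N8-C2 was still expected to be the longer forming bond at the transition state, held back by the aryl ring on N8 and the trifluoromethyl group on C2. The forecaster expected a shorter N4-C6 between the methylated N4 and the hydrogen-bearing C6. The forecaster reasoned that forming the new ring should release energy. It concluded that the transition state should lie early, with long forming bonds. It judged that the conjugation of the aryl ring with the dipole would cost some distortion energy. The forecaster judged that this cost and the weak alkyne should both weigh on the barrier. The forecaster concluded with one figure for the barrier and one length for each forming bond.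

The calculation locates a transition state in which the reacting atoms form a ring of five atoms, with a single imaginary frequency of 395i cm-1. Its geometry has an N4-C6 distance of 1.98 Å at the transition state. The forecast of 2.15 Å for N4-C6 is 0.17 Å longer than the calculated value. Across the other new bond, the optimised structure has an N8-C2 distance of 2.35 Å. The forecast of 2.35 Å for N8-C2 is exactly the calculated value and counts as a hit. At the product end of the path stand an N4-C6 distance of 1.40 Å at the product end of the path and an N8-C2 distance of 1.43 Å.

How far the bonds have come is a separate question from their lengths. Bond orders are Wiberg bond orders in the IAO basis and charges are IAO charges, at B3LYP-D3(BJ)/def2-SVP. The saddle point carries a bond order of 0.42 for N4-C6 at the transition state and a bond order of 0.24 for N8-C2. The bonds already present in the two molecules stand at a bond order of 1.26 for N4-N7, a bond order of 1.33 for N7-N8 and a bond order of 2.44 for C6-C2. N4-C6 has made 38% of its change in bond order, and N8-C2 has made 23% of its change in bond order. On average the two forming bonds stand at 30% of their change in bond order. The blind forecast that the transition state would be early holds: the saddle point is early. Along the path the bonds change in one stage.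

Between the two molecules, partner A has given up 0.15 e of charge at the transition state, and partner B has taken up 0.15 e of charge at the transition state. Among the frontier orbitals, the gap from the HOMO of partner A to the LUMO of partner B at B3LYP-D3(BJ)/def2-SVP, 5.3 eV, is smaller than the gap from the HOMO of partner B to the LUMO of partner A at B3LYP-D3(BJ)/def2-SVP, 7.3 eV.

The energy of the climb comes next. Unless something else is named, an energy here is an enthalpy at ωB97M-V/def2-TZVP on geometries from B3LYP-D3(BJ)/def2-SVP in the gas phase, and a barrier is counted from the complex of the two partners. Reaching the saddle point means distorting both molecules, and the electronic distortion energy of partner A at B3LYP-D3(BJ)/def2-SVP in the gas phase, 12.2 kcal/mol, and that of partner B, 12.2 kcal/mol, are about the same. Against that cost stands an electronic interaction energy of -16.9 kcal/mol between the two distorted partners at the transition state at B3LYP-D3(BJ)/def2-SVP in the gas phase. The 12.2 kcal/mol of electronic energy to distort partner A, the 12.2 kcal/mol of electronic energy to distort partner B and the electronic interaction energy of -16.9 kcal/mol between them add up to the barrier of 7.5 kcal/mol in electronic energy above the separated molecules at B3LYP-D3(BJ)/def2-SVP in the gas phase. Between the two ends of the path lies a -52.9 kcal/mol reaction energy in enthalpy between the minima at the two ends of the path at ωB97M-V/def2-TZVP//B3LYP-D3(BJ)/def2-SVP in the gas phase. For the step itself, the computed climb is a 17.2 kcal/mol barrier in enthalpy above the complex of the two partners at ωB97M-V/def2-TZVP//B3LYP-D3(BJ)/def2-SVP in the gas phase. The blind forecast of 14.0 kcal/mol for the barrier in enthalpy above the complex of the two partners at ωB97M-V/def2-TZVP//B3LYP-D3(BJ)/def2-SVP in the gas phase lies 3.2 kcal/mol under the calculated value.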